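The bond to be made in `C1COC(C2(C3OCCO3)C[C:1](=[O+:4][O-:8])C2)O1>>C1COC(C2(C3OCCO3)C[C:1]3(C2)[O:8][O:4]3)O1` is C1-O8, and the bond to be taken down from double to single is C1-O4. As drawn, from left to right, this step is a closure of a carbonyl oxide to a dioxirane.

The reactant is built on a four-membered carbon ring. C1 is one corner of that ring, joined to two ring methylene groups and, by a double bond, to O4. O4 carries the formal positive charge and a single bond to O8, and O8 is a terminal oxygen with the formal negative charge. The ring carbon across from C1 bears two cyclic acetal groups, each a five-membered ring of three carbons and two oxygens, attached through the carbon that stands between its two oxygens. C1, O4 and O8 make an open chain of three atoms, and closing it means joining the two ends of that chain.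

In the product, C1-O8 is the new bond, and it completes a three-membered ring of C1, O4 and O8 that shares C1 with the four-membered ring. C1 now bears two oxygens by single bonds beside its two methylene groups, and O4 and O8 are both neutral, each with two single bonds.

Electronic energies in the gas phase, barriers from the reactant at its lowest located minimum; both levels on geometries from B3LYP-D3(BJ)/def2-SVP. This step's barrier reads 20.1 kcal/mol at B3LYP/def2-SVP and 20.4 kcal/mol at B3LYP-D3(BJ)/def2-SVP, a move by +0.3 kcal/mol. In its class 32 steps are computed alike, median move 0.0 kcal/mol; eight of ten moves range from -0.9 kcal/mol to +0.3 kcal/mol: this step lies at the upper edge of that span. In the median the class hardly moves, by 0.0 kcal/mol: what matters is the allowance; take what B3LYP/def2-SVP gives for the barrier of a next step computed alike, add the class's median, and the result estimates the B3LYP-D3(BJ)/def2-SVP barrier within an allowance of 0.9 kcal/mol: eight of ten or more of the steps counted came within the allowance. With nothing added this step's barriers at B3LYP/def2-SVP and at B3LYP-D3(BJ)/def2-SVP lie 0.3 kcal/mol apart; after the median is added the sum, 20.1 kcal/mol, stands 0.3 kcal/mol away, within the allowance. The 32 steps counted include this step.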